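The structures of `CC(=O)[C:2]#[N+:1][S-:4].C1C[C:5](=[O:3])C1>>CC(=O)[C:2]1=[N:1][S:4][C:5]2(CCC2)[O:3]1` show an acetyl group bonded through its carbonyl carbon to C2, and two ring methylene groups bonded to C5. As drawn, from left to right, this step is a 1,3-dipolar cycloaddition of a nitrile sulfide to a carbonyl group. The molecules on the left are an acetyl-substituted nitrile sulfide, `CC(=O)[C:2]#[N+:1][S-:4]`, and cyclobutanone, `[O:3]=[C:5]1CCC1`. In the nitrile sulfide, C2 is triply bonded to N1, which bears a formal positive charge, and N1 is bonded to S4, which bears a formal negative charge. In the ketone, C5 is the carbonyl carbon of a four-membered carbocycle and is double-bonded to O3. The product, `CC(=O)[C:2]1=[N:1][S:4][C:5]2(CCC2)[O:3]1`, is a spiro compound with no formal charges: a five-membered ring of C2, N1, S4, C5 and O3 shares C5 with the four-membered ring. Two bonds are new on the product side: C2-O3 joins the carbon end of the nitrile sulfide to the carbonyl oxygen, and S4-C5 joins its sulfur end to the carbonyl carbon. No bond is gone outright: O3-C5 drops to a single bond, and C2-N1, drawn triple on the left, is drawn double on the right. The geometries come from B3LYP-D3(BJ)/def2-SVP and stay the same at both levels; by reaction energy is meant the difference between the separate, relaxed molecules of the two sides; all energies are electronic energies in the gas phase. At B3LYP-D3(BJ)/def2-SVP this step's reaction energy is -32.0 kcal/mol; at B3LYP-D3(BJ)/def2-TZVP it is -28.8 kcal/mol: the reaction energy shifts by +3.2 kcal/mol. Over 63 counted steps of this class, shifts run from +2.2 kcal/mol to +3.5 kcal/mol in eight cases of ten, with a median of +2.9 kcal/mol; this step, one of those counted, lies inside that span. On a further step of the class, add 2.9 kcal/mol to the value at B3LYP-D3(BJ)/def2-SVP, and the result estimates its reaction energy at B3LYP-D3(BJ)/def2-TZVP, usually to within 0.7 kcal/mol (how far the span above reaches from its median); it is the shift's spread that the margin measures: how near either level comes to the true value is another matter. Worked on this step, -32.0 kcal/mol plus 2.9 kcal/mol makes -29.1 kcal/mol, against -28.8 kcal/mol at B3LYP-D3(BJ)/def2-TZVP; 0.3 kcal/mol apart, inside the margin.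

How often such an estimate holds was counted on some computed cases of the class; for further cases it may hold less often.

For steps of this kind the more reliable ωB97M-V/def2-TZVP puts the reaction energy about 11 kcal/mol lower than B3LYP-D3(BJ)/def2-TZVP does, which would make it about -40 kcal/mol for this step.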